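Which groups sit on the reacting atoms of `COC(OC)/[N:3]=[C:4](\C)[O:1][C:2](C)=O>>COC(OC)[N:3]([C:4](C)=[O:1])[C:2](C)=O`?

As drawn, from left to right, this step is a Mumm rearrangement.

What does the starting molecule hold at N3? This nitrogen carries a dimethoxymethyl group, a carbon bearing two methoxy groups and one hydrogen, and a double bond joins it to C4. C4 bears a methyl group and a single bond to O1. O1 links C4 to C2. C2 is the carbon of an acetyl group, with a methyl group and a carbonyl oxygen.

What does the product hold at N3? Three single bonds join N3 to carbon: the dimethoxymethyl carbon, C4 and C2. C4 and C2 each carry a methyl group and a carbonyl oxygen.

Which bonds change between the labelled atoms? C2 passes from O1 to N3: N3-C2 forms and O1-C2 breaks. C4-O1 rises to a double bond, and C4-N3 drops to a single bond.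

A barrier is counted from the reactant at its lowest located minimum; the barriers told here are electronic energies, all at B3LYP-D3(BJ)/def2-SVP; every structure stays as optimised in the gas phase; a solvent model changes the energy alone.

This step's barrier stands at 14.9 kcal/mol in a conductor-like polarizable continuum model of acetonitrile and at 14.4 kcal/mol in the SMD (solvation model based on density) continuum model of acetonitrile, a shift of -0.5 kcal/mol with the change of model.

Taking the 155 counted steps of the class together, the barrier shifts by a median of -0.5 kcal/mol, in eight of ten steps by -0.8 kcal/mol to -0.3 kcal/mol; this step is one of the counted; it lies within that span.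

With a further step of the class in view, take 0.5 kcal/mol off the value in the conductor-like model of acetonitrile, and the result estimates that step's barrier in the SMD model of acetonitrile; the margin on that is 0.3 kcal/mol, the span's greatest distance from the median; what the margin covers is the shift's spread among the counted steps, not a model's error; the margin of this class is larger than half of its median shift (0.3 kcal/mol against 0.5 kcal/mol): in eight of ten counted steps the barrier shifts the same way, by -0.8 kcal/mol at one end and -0.3 kcal/mol at the other.

Put to this step, the rule gives 14.9 kcal/mol less 0.5 kcal/mol, or 14.4 kcal/mol: to the tenth the barrier computed in the SMD model of acetonitrile; with nothing taken off the gap would be 0.5 kcal/mol.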